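Which bonds have to be made and broken in `[H]/N=[C:9](N)\[C:4](=N/[H])[NH:1][C:7](C)=O>>[H]/N=[C:9](/N)[C:7](C)=O.N=[C:4]=[NH:1]`?

C7-C9 forms, C4-C9 breaks, N1-C7 breaks, and N1-C4 rises to a double bond. A carbon-carbon bond forms, a carbon-carbon bond breaks, a carbon-nitrogen bond breaks and a carbon-nitrogen single bond becomes a double bond: this step and the other members of its class, steps that start from one molecule, taken from two public data sets and computed anew, share this pattern of bonds. Membership goes by the changing bonds and by which of them share an atom, not by what else the molecule bears; the largest member has 10 non-hydrogen atoms.

The reactant is a single open-chain molecule whose backbone runs from C9 through C4 and N1 to C7. C9 carries an amino group and a doubly bonded imine nitrogen with its hydrogen. C4 carries an imine nitrogen of its own, also with one hydrogen. N1 holds one hydrogen and is the nitrogen of an amide: its neighbour C7 bears a methyl group and a carbonyl oxygen. At the saddle point the reacting atoms C4, C9, C7 and N1 form a ring of four atoms. The step ends with two molecules. In one of them, C9 bears its amino group, its imine nitrogen and, through the new C7-C9 bond, the carbonyl carbon C7 with its methyl group. The other is a molecule of three heavy atoms, in which C4 stands between two doubly bonded nitrogens, N1 and the former imine nitrogen, each with one hydrogen.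

Barriers from the minimum at the reactant end of the path, in electronic energy, in the gas phase, on geometries optimised at B3LYP-D3(BJ)/def2-SVP. This step's barrier reads 81.3 kcal/mol at B3LYP-D3(BJ)/def2-SVP and 84.8 kcal/mol at ωB97M-V/def2-TZVP, a move by +3.5 kcal/mol. Of its class 162 steps are computed alike: for them that move has a median of +2.0 kcal/mol, and eight of ten lie between -2.4 kcal/mol and +4.5 kcal/mol: this step lies inside that span. Here the allowance outweighs the class's median move, +2.0 kcal/mol; what carries over to a next step computed alike is the barrier at B3LYP-D3(BJ)/def2-SVP plus the class's median, with an allowance of 4.4 kcal/mol, as an estimate of the barrier at ωB97M-V/def2-TZVP: the sum lay that near in eight of ten or more of the steps counted. If nothing is added, this step's barrier at B3LYP-D3(BJ)/def2-SVP is 3.5 kcal/mol off the one at ωB97M-V/def2-TZVP; with the median added the sum reads 83.3 kcal/mol and misses by 1.5 kcal/mol: within the allowance. This step is itself among the 162 steps counted.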